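A: Start with what the forecaster could see. It had the drawn reactant `CCN(C)OC(C)(C)C`, the drawn product `CC[N+](C)([O-])C(C)(C)C`, the two bonds that change, and the method to be used. It had no energy, no length and no bond order from any calculation.

B: And what do the drawings alone say?

A: With labels the step is `CC[N:6](C)[O:5][C:2](C)(C)C>>CC[N+:6](C)([O-:5])[C:2](C)(C)C`. C2 is the central carbon of the tert-butyl group and carries three methyl groups. In the reactant it is bonded to O5, and O5 is bonded to N6, which carries an ethyl and a methyl group. C2-O5 breaks and C2-N6 forms. The nitrogen-oxygen bond is drawn on both sides of the arrow. The product has a formal positive charge on N6 and a formal negative charge on O5.

B: So the carbon moves from one neighbour to the next. How did the forecaster picture the saddle point?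

A: The forecaster pictured C2 bridging O5 and N6 at once in a tight three-membered arrangement. It reasoned that the two partial bonds would be of comparable length, with the breaking one expected to be somewhat the longer.

B: What about the position along the path?

A: The forecaster reasoned that trading a neutral ether for a charge-separated amine oxide should cost energy. It argued that the gas phase would offer nothing to steady the separated charges. The forecaster concluded that the transition state should therefore come late, with the new bond expected to be fairly well formed and the old one expected to be substantially stretched.

B: And the barrier?

A: The forecaster thought the height would be the intrinsic cost of a shift between neighbouring atoms plus the cost of the reaction itself. It reasoned that the three methyl groups on C2 would steady positive character on the migrating carbon and should keep the barrier from being higher still.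

B: Then to the calculation, geometry before energy. Where does the breaking bond start, and where is it at the saddle point?

A: The optimised reactant has a C2-O5 distance of 1.44 Å at the reactant end of the path. The saddle point shows a C2-O5 distance of 2.04 Å at the transition state. The forecast of 2.05 Å for C2-O5 is 0.01 Å longer than the calculated value and counts as a hit.

B: The forming bond next.

A: Its end value is a C2-N6 distance of 1.60 Å at the product end of the path, and on the way there the structure at the top has a C2-N6 distance of 2.02 Å at the transition state. On that length, the forecast of 1.95 Å for C2-N6 is 0.07 Å shorter than the calculated value and counts as a hit.

B: Lengths are one measure. How far have the bonds changed electronically?

A: A convention is needed here: by bond order is meant the Wiberg bond order in the IAO basis, by charge the IAO charge, at B3LYP-D3(BJ)/def2-SVP. With that, C2-O5 has covered 72% of the way to its product bond order at the transition state, and C2-N6 has covered 43% of the way to its product bond order. On average the two forming and breaking bonds stand at 57% of their change in bond order.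

B: Which brings us to where the saddle point lies.

A: The blind forecast that the transition state would be late does not hold: the saddle point is central.

B: Do the charges move along with this?

A: For the oxygen the calculation finds -0.36 e on O5 at the reactant end of the path and -0.64 e on O5 at the transition state. The migrating carbon has 0.26 e on C2 at the reactant end of the path and 0.30 e on C2 at the transition state.

B: Now the energies. What is the convention?

A: It is this one: unless something else is named, an energy here is an electronic energy at ωB97M-V/def2-TZVP on geometries from B3LYP-D3(BJ)/def2-SVP in the gas phase, and a barrier is counted from the minimum at the reactant end of the path. Between its two ends the step has a 17.8 kcal/mol reaction energy in electronic energy between the minima at the two ends of the path at ωB97M-V/def2-TZVP//B3LYP-D3(BJ)/def2-SVP in the gas phase.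

B: And how high is the climb?

A: The computed path passes over a barrier of 74.0 kcal/mol in electronic energy above the minimum at the reactant end of the path at ωB97M-V/def2-TZVP//B3LYP-D3(BJ)/def2-SVP in the gas phase. As for the height, the blind forecast of 48.0 kcal/mol for the barrier in electronic energy above the minimum at the reactant end of the path at ωB97M-V/def2-TZVP//B3LYP-D3(BJ)/def2-SVP in the gas phase lies 26.0 kcal/mol under the calculated value.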